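What could the forecaster see, and what not? It saw the two drawn molecules, the product and the list of bonds that change; no length, no charge and no energy from the calculation lay before it. The whole reaction is `[CH:3]#[N+:2][CH2-:1].CN(C)C(=O)[C:9](C)=[CH2:4]>>CN(C)C(=O)[C@@:9]1(C)[CH:3]=[N:2][CH2:1][CH2:4]1`. To fix the names, partner A is `[CH:3]#[N+:2][CH2-:1]`, which bears C1, N2 and C3, and partner B is `[CH2:4]=[C:9](C)C(=O)N(C)C`, which bears C4 and C9. As drawn, C1 bears a formal negative charge and N2 a formal positive one. C4 is a methylene end, while C9 carries a methyl group and the dimethylamide group. The product `CN(C)C(=O)[C@@:9]1(C)[CH:3]=[N:2][CH2:1][CH2:4]1` holds a five-membered ring. Two bonds form, C3-C9 and C1-C4, while C9-C4 drops to a single bond and N2-C3 drops from a triple to a double bond.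

The forecaster reasoned, probably mistakenly, that C1 with its negative charge should be the nucleophilic end of partner A; in a nitrile ylide like this one, that end is usually the nitrile carbon, C3. It thought that the dimethylamide group would make the alkene electron-poor, and that the open methylene C4 would be its more electrophilic carbon. The forecaster therefore expected C1-C4 to be the shorter of the two new bonds at the transition state. C9 was thought to be less electrophilic and less accessible, so C3-C9 was expected to stay the longer one. On the barrier, the forecaster argued that a reactive dipole facing such an alkene should meet a low one. It thought that the methyl group on the alkene and a twist of the amide out of conjugation would add some cost. With both new bonds long and both partners little distorted, the forecaster expected an early transition state.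

What has to be known before any of this can be weighed? To begin with, that the optimised structure is a true saddle point: it has a single imaginary frequency of 355i cm-1. How do the two new bonds share in that motion? In the computed mode, C3-C9 makes up 52% of the stretching of the two forming bonds in the imaginary mode, and C1-C4 makes up 48% of the stretching of the two forming bonds in the imaginary mode.

Now the distances. The saddle point has C3-C9 at 2.32 Å at the transition state. On this bond, the forecast of 2.75 Å for C3-C9 is 0.43 Å longer than the calculated value. What of the other contact? The same structure shows C1-C4 at 2.54 Å. The forecast of 2.25 Å for C1-C4 is 0.29 Å shorter than the calculated value.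

A length alone does not tell how much bonding there is, and a definition is needed here: by bond order is meant the Wiberg bond order in the IAO basis, by charge the IAO charge, at B3LYP-D3(BJ)/def2-SVP. With that settled, the bond order of C3-C9 at the transition state, 0.24, and that of C1-C4, 0.24, are about the same. Set against the product, on average the two forming bonds stand at 24% of their change in bond order at the transition state. The alkene bond of partner B keeps a C9-C4 bond order of 1.64. Where does that place the saddle point along the path? The blind forecast that the transition state would be early holds: the saddle point is early.

How high is the climb, and does the answer hang on the functional chosen? A convention comes before any value: energies are given in electronic energy at ωB97M-V/def2-TZVP//B3LYP-D3(BJ)/def2-SVP in the gas phase, unless something else is named, and a barrier is counted from the complex of the two partners. What lies beyond the saddle point is a reaction energy in electronic energy between the minima at the two ends of the path at ωB97M-V/def2-TZVP//B3LYP-D3(BJ)/def2-SVP in the gas phase that comes to -68.9 kcal/mol. Across the functionals tried, keeping the structures of the saddle point and of the minima on both sides as B3LYP-D3(BJ)/def2-SVP gave them, the barrier in electronic energy above the complex of the two partners in the gas phase is 12.0 kcal/mol at B3LYP-D3(BJ)/def2-SVP, 14.1 kcal/mol at B3LYP/6-31G(d), 12.4 kcal/mol at M06-2X/def2-TZVP, 10.4 kcal/mol at PBE0-D3(BJ)/def2-TZVP and 12.2 kcal/mol at ωB97M-V/def2-TZVP. The reference value is then a barrier of 12.2 kcal/mol in electronic energy above the complex of the two partners at ωB97M-V/def2-TZVP//B3LYP-D3(BJ)/def2-SVP in the gas phase. Against that number, the blind forecast of 9.0 kcal/mol for the barrier in electronic energy above the complex of the two partners at ωB97M-V/def2-TZVP//B3LYP-D3(BJ)/def2-SVP in the gas phase lies 3.2 kcal/mol under the calculated value.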